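Here is the problem as it is set. We take the step `[OH:11][CH3:5].[N:7]#[C:10][CH:1]=[CH2:8]>>[O:11]=[CH2:5].[NH:7]=[C:10]1[CH2:8][CH2:1]1`, in which `[CH3:5][OH:11]` and `[CH2:8]=[CH:1][C:10]#[N:7]` give `[CH2:5]=[O:11]` and `[NH:7]=[C:10]1[CH2:8][CH2:1]1`. How high is the barrier, and what are the five distances H5-C1, H11-N7, C8-C10, C5-H5 and O11-H11 at the transition state? The convention for the answer comes next.

The saddle point and the energies are the RGD1 data set's: electronic energies at B3LYP-D3/TZVP in the gas phase, each side as the set optimised it, each molecule on its own. The set assigned the saddle point to this reaction with a trained classifier and reports no path followed from it at a DFT level. Bond orders (Wiberg, IAO basis) and IAO charges are ours, at B3LYP-D3(BJ)/def2-SVP on the set's geometries.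

Now we read the drawings. In the reactants H5 sits on C5 and H11 sits on O11, both in the alcohol. In the products the former H5 sits on C1 and the former H11 sits on N7. So C5-H5 breaks, O11-H11 breaks, H5-C1 forms and H11-N7 forms. C8-C10 forms as well, and with C1 that closes a three-membered ring. The reacting atoms at the saddle point make a ring of eight.

What would we say without a computer? The forecaster reasoned that five bonds changing in one step would demand a tightly organised saddle point. It reasoned that the alcohol should be a poor donor of its carbon-bound hydrogen, and that the product should be costly to make. The forecaster expected ring closure to be the hardest geometric demand, with the new carbon-carbon contact long but clearly engaged. The forecaster thought the hydroxyl hydrogen should be the easiest to hand over, so that its old bond would be moderately stretched.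

We take the energies one by one. For the climb the calculation gives a barrier above the separate reactants that comes to 86.4 kcal/mol. On that height: the blind forecast of 78.0 kcal/mol for the barrier came out 8.4 kcal/mol too low. Between the two sides the calculation gives a 29.9 kcal/mol reaction energy. For the way back it gives a reverse barrier above the separate products that comes to 56.5 kcal/mol.

Next we ask about the ring. The calculation gives C8-C10 measuring 2.57 Å at the transition state, and C8-C10 has made 20% of its change in bond order. On that distance: the forecast of 2.10 Å for C8-C10 came out 0.47 Å too short.

Then we ask about the hydroxyl hydrogen. The calculation gives O11-H11 measuring 1.37 Å and H11-N7 measuring 1.15 Å. On the breaking bond: the forecast of 1.25 Å for O11-H11 came out 0.12 Å too short, which counts as a hit. On the two bonds of H11: O11-H11 and H11-N7 are about equally far along at the transition state.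

That leaves H5, for which the calculation gives C5-H5 measuring 1.74 Å at the transition state and H5-C1 measuring 1.21 Å.

The answer: a barrier of 86.4 kcal/mol above the separate reactants at B3LYP-D3/TZVP; H5-C1 at 1.21 Å and H11-N7 at 1.15 Å and C8-C10 at 2.57 Å and C5-H5 at 1.74 Å and O11-H11 at 1.37 Å at the transition state.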